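`C=CC[N+:8](=[CH2:7])[O-:1].FC(F)(F)[C:3]#[CH:4]`

Notes to self, starting with what hangs on the reacting atoms. N8 carries an allyl group and O1, and it is double-bonded to C7, a methylene end with two hydrogens. N8 bears the formal plus charge, O1 the formal minus. On the alkyne, C3 holds a trifluoromethyl group and C4 holds one hydrogen, with a triple bond between them. The step as drawn: `C=CC[N+:8](=[CH2:7])[O-:1].FC(F)(F)[C:3]#[CH:4]>>C=CC[N:8]1[CH2:7][C:3](C(F)(F)F)=[CH:4][O:1]1`. As drawn, from left to right, this step is a 1,3-dipolar cycloaddition of a nitrone to an alkyne.

The left side has two molecules: the nitrone, neutral overall with its charges on N8 and O1, and the alkyne, which has its hydrogen on one end and its trifluoromethyl group on the other. The right side has one molecule, a five-membered ring of N8, C7, C3, C4 and O1 with no formal charges. Two bonds are new: C7-C3 forms between the methylene end and the carbon holding the trifluoromethyl group, and O1-C4 forms between the oxygen and the carbon holding the hydrogen. No bond drawn on the left is gone outright. C7-N8 drops to a single bond, and C3-C4 drops to a double bond. In the product, C3 has three carbon neighbours: C7, C4 and the trifluoromethyl carbon. C4 has O1, C3 and its hydrogen.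

Reaction energies are differences between the separate, relaxed molecules of the two sides; all energies are electronic energies in the gas phase; both levels are run on one set of geometries, from B3LYP-D3(BJ)/def2-SVP. This step's reaction energy is -59.5 kcal/mol at B3LYP-D3(BJ)/def2-SVP and -52.1 kcal/mol at B3LYP-D3(BJ)/def2-TZVP; that is a shift of +7.4 kcal/mol. Over 416 counted steps of this class, the shift has a median of +7.6 kcal/mol, eight of ten from +6.4 kcal/mol to +8.9 kcal/mol; among those counted, this step lies inside that span. For a further step in this class, the estimate of the reaction energy at B3LYP-D3(BJ)/def2-TZVP is the value at B3LYP-D3(BJ)/def2-SVP plus 7.6 kcal/mol, give or take 1.3 kcal/mol (how far the span above reaches from its median); that margin is on the change of level alone. On this step: -59.5 kcal/mol plus 7.6 kcal/mol gives -51.9 kcal/mol, against -52.1 kcal/mol at B3LYP-D3(BJ)/def2-TZVP, 0.2 kcal/mol away, inside the margin.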